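What could the forecaster see, and what lay out of its sight? It was shown the structures, the level, the medium and the bonds that change, and no number of the calculation. The drawing is this: `CCC(C)=[C:9]=[O:5].O=[C:3]=[CH:8]C(F)(F)F>>CC/C(C)=[C:9]1/[O:5][C:3](=O)[C@H:8]1C(F)(F)F`. The step drawn here, read from left to right, is a [2+2] cycloaddition of two ketenes to a 4-alkylidene beta-lactone (the diketene type). Partner A is `CCC(C)=[C:9]=[O:5]`, which bears O5 and C9, and partner B is `O=[C:3]=[CH:8]C(F)(F)F`, which bears C3 and C8.

What can anyone read from that drawing? C9 is double-bonded to O5 and to the carbon that bears the ethyl and methyl groups. C3 is double-bonded to an oxygen and to C8, and C8 bears the trifluoromethyl group. Two bonds form, C8-C9 and C3-O5, while C8-C3 and C9-O5 drop to single bonds. The product holds a four-membered ring with an exocyclic double bond.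

The forecaster reasoned that the trifluoromethyl group would drain electron density from C3 and leave O5 a good partner there. The forecaster argued that C8-C9 should run somewhat ahead of C3-O5 and that C3-O5 should trail only slightly. Both forming bonds should have roughly equal lengths at the saddle point, and the transition state should sit roughly midway. The forecaster reasoned that closing a four-membered ring from two ketenes would cost energy and that the push-pull pairing would help.

Each of those claims needs its own test. What sort of point is the transition state? It carries a single imaginary frequency of 252i cm-1. Take the carbon-carbon contact: the optimised structure has C8-C9 at 1.60 Å at the transition state. The forecast of 2.05 Å for C8-C9 is 0.45 Å longer than the calculated value. And the contact to oxygen? Here the calculation has C3-O5 at 2.46 Å. The forecast of 2.15 Å for C3-O5 is 0.31 Å shorter than the calculated value.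

Lengths are one measure, and the other needs a definition: by bond order is meant the Wiberg bond order in the IAO basis, by charge the IAO charge, at B3LYP-D3(BJ)/def2-SVP. The new bonds stand at a bond order of 0.77 for C8-C9 at the transition state and a bond order of 0.16 for C3-O5. The old ones stand at a bond order of 1.14 for C8-C3 and a bond order of 1.42 for C9-O5. How does that convert into progress? C8-C9 has covered 78% of the way to its product bond order, and C3-O5 has covered 15% of the way to its product bond order. By bond order, as by length, C3-O5 trails by more than the slight lag that was forecast. The two forming bonds have made 47% of their change in bond order on average. The blind forecast that the transition state would be central holds: the transition state is central. As for the sequence, along the path C3-O5 lags behind C8-C9. The path runs in one stage, with a synchronicity of 0.33 at the transition state. What motion does the saddle point carry? C8-C9 makes up 9% of the stretching of the two forming bonds in the imaginary mode, and C3-O5 makes up 91% of the stretching of the two forming bonds in the imaginary mode.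

A sceptic also asks where the electrons go. Partner A has taken up 0.37 e of charge at the transition state, and partner B has given up 0.37 e of charge at the transition state. On O5 the path runs from O5 with a charge of -0.30 e at the reactant end of the path to O5 with a charge of -0.55 e at the transition state. Which pair of frontier orbitals lies nearer in energy? The gap from the HOMO of partner B to the LUMO of partner A at B3LYP-D3(BJ)/def2-SVP, 6.8 eV, is larger than the gap from the HOMO of partner A to the LUMO of partner B at B3LYP-D3(BJ)/def2-SVP, 3.9 eV.

The remaining questions concern energy. Barriers are counted from the complex of the two partners; unless something else is named they are given in electronic energy, in the gas phase, at ωB97M-V/def2-TZVP//B3LYP-D3(BJ)/def2-SVP. What does it cost to bring each partner into its transition-state shape? The electronic distortion energy of partner A at B3LYP-D3(BJ)/def2-SVP in the gas phase, 35.6 kcal/mol, is larger than that of partner B, 14.4 kcal/mol. Against that cost stands an electronic interaction energy of -25.6 kcal/mol between the two distorted partners at the transition state at B3LYP-D3(BJ)/def2-SVP in the gas phase. What separates the two ends of the path? The calculation gives a -28.3 kcal/mol reaction energy in electronic energy between the minima at the two ends of the path at ωB97M-V/def2-TZVP//B3LYP-D3(BJ)/def2-SVP in the gas phase. And how high is the barrier itself? With the saddle point and the minima on both sides kept as optimised at B3LYP-D3(BJ)/def2-SVP, the barrier in electronic energy above the complex of the two partners in the gas phase comes to 29.9 kcal/mol at B3LYP-D3(BJ)/def2-SVP, 30.8 kcal/mol at B3LYP/6-31G(d), 34.0 kcal/mol at M06-2X/def2-TZVP, 27.4 kcal/mol at PBE0-D3(BJ)/def2-TZVP and 33.3 kcal/mol at ωB97M-V/def2-TZVP. The blind forecast of 23.0 kcal/mol for the barrier in electronic energy above the complex of the two partners at ωB97M-V/def2-TZVP//B3LYP-D3(BJ)/def2-SVP in the gas phase lies 10.3 kcal/mol under the calculated value.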